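Student: Here is the step I am stuck on, `C/[C:7](c1ccc(C#N)cc1)=[S+:1]\[O-:5].FC(F)(F)[C:2]#[CH:9]>>C[C@:7]1(c2ccc(C#N)cc2)[S:1][O:5][C:2](C(F)(F)F)=[CH:9]1`: what happens to these atoms along the path, and how high is the barrier?

Tutor: Let us begin with what the drawing tells us, atom by atom. On the left, C7 carries a methyl group and a phenyl ring with a cyano group at the para position. C7 is double-bonded to S1, and S1 carries O5. As drawn, S1 has a formal plus charge and O5 a formal minus charge. In the other partner, C2 and C9 are the two carbons of the triple bond. C2 carries the trifluoromethyl group, and C9, the terminal carbon, carries one hydrogen.

Now read the right-hand side. C7 is bonded to C9 and O5 is bonded to C2, so a ring of five atoms closes: C7, S1, O5, C2 and C9. Two bonds form, C7-C9 and O5-C2. C7-S1 drops to a single bond, and C9-C2 is drawn as a double bond in the ring where the alkyne had a triple bond. The formal charges on S1 and O5 are gone from the drawing, and C7 now carries four different groups. The methyl group, the phenyl ring, its cyano group and the trifluoromethyl group stay as they are in the drawing, and the hydrogen stays on C9.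

The step drawn here, read from left to right, is a 1,3-dipolar cycloaddition of a sulfine (a thiocarbonyl oxide) to an alkyne.

To put numbers on this we need a convention. The level is B3LYP-D3(BJ)/def2-SVP in the gas phase and the energies are given in electronic energy, unless something else is named; a barrier is counted from the complex of the two partners. Charges are IAO charges and bond orders are Wiberg bond orders in the IAO basis.

With that in hand, look at the distance from C7 to C9 and the distance from O5 to C2. At 25% of the stretch of the path in which the bonds change the electronic energy at B3LYP-D3(BJ)/def2-SVP in the gas phase is 14.7 kcal/mol above the complex of the two partners, with C7-C9 at 2.41 Å (bond order 0.17), O5-C2 at 2.23 Å (0.17).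

Where does the transition state lie? The transition state lies at 39% of the stretch of the path in which the bonds change.

How high does it stand? The climb comes out as a 16.8 kcal/mol barrier in electronic energy above the complex of the two partners at B3LYP-D3(BJ)/def2-SVP in the gas phase. Beside it stands a 23.3 kcal/mol barrier in electronic energy above the complex of the two partners at ωB97M-V/def2-TZVP//B3LYP-D3(BJ)/def2-SVP in the gas phase.

How far have the bond changes come at the transition state? Judged by how far the bond changes have come at the transition state, 30% on average (under 40% early, over 60% late), the transition state is early; the per cent of the stretch says where it lies on the way, which is another measure. The path runs in one stage.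

Now look once more at the new bonds C7-C9 and O5-C2. At 77% of the stretch of the path in which the bonds change the electronic energy at B3LYP-D3(BJ)/def2-SVP in the gas phase is 11.8 kcal/mol below the complex of the two partners, with C7-C9 at 1.85 Å (bond order 0.82), O5-C2 at 1.63 Å (0.84).

The point at 77% of that stretch is not the path's end: its energy stands 43.2 kcal/mol above the minimum at the product end of the path. The calculation gives a reaction energy of -55.0 kcal/mol in electronic energy between the minima at the two ends of the path at B3LYP-D3(BJ)/def2-SVP in the gas phase. A basis as small as def2-SVP describes oxidised sulfur poorly. With the geometries unchanged, a better level, ωB97M-V/def2-TZVP, gives this step a reaction energy of -48.6 kcal/mol.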